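Start with what you can read off at the reacting atoms in `CC(=O)[C:7]#[N+:1][O-:6].NC(=O)[CH:5]=[CH2:9]>>CC(=O)[C:7]1=[N:1][O:6][C@@H:5](C(N)=O)[CH2:9]1`. The step drawn here, read from left to right, is a 1,3-dipolar cycloaddition of a nitrile oxide to an alkene. Which groups sit where? The nitrile oxide `CC(=O)[C:7]#[N+:1][O-:6]` offers you three reacting atoms in a row: C7, N1 and O6. C7 carries an acetyl group, and a triple bond joins it to N1. N1 bears a formal positive charge and O6 a formal negative charge, with a single bond drawn between them. Now the alkene `[CH2:9]=[CH:5]C(N)=O`. It brings two reacting atoms, C5 and C9, joined by a double bond. C5 carries one hydrogen and a carboxamide group, whose carbonyl carbon is bonded straight to C5. C9 is the methylene end, with two hydrogens and nothing else on it. The acetyl group and the carboxamide group each stay on their atoms through the step, and you can leave their inner bonds alone.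

Which atoms meet? C7 meets the methylene end, and C7-C9 forms. O6 meets the carbon that carries the carboxamide group, and O6-C5 forms. What happens to the multiple bonds? C7-N1 drops to a double bond, and C9-C5 drops to a single bond. What is new in `CC(=O)[C:7]1=[N:1][O:6][C@@H:5](C(N)=O)[CH2:9]1`? It has a ring of five atoms, closed by those two new bonds, and the formal charges are gone. C7 now bears the acetyl group on a ring carbon, and C5 is a stereocentre bearing ring oxygen O6, its hydrogen and the carboxamide group.

Barriers from the separated molecules, in electronic energy, in the gas phase, on geometries optimised at B3LYP-D3(BJ)/def2-SVP. The barrier of this step: 12.0 kcal/mol at M06-2X/def2-TZVP; 9.6 kcal/mol at ωB97M-V/def2-TZVP; the move, -2.4 kcal/mol. Over 1,453 steps of the class, computed alike, that change has a median of -3.1 kcal/mol; its middle eight tenths run from -3.7 kcal/mol to -2.2 kcal/mol: this step lies inside that span. For a next step of this class computed alike: add the class's median to the barrier at M06-2X/def2-TZVP and allow for 0.9 kcal/mol: so near the sum came to the barrier at ωB97M-V/def2-TZVP in eight of ten or more of these steps. For this step the sum is 8.9 kcal/mol and the barrier at ωB97M-V/def2-TZVP 9.6 kcal/mol: 0.7 kcal/mol apart, within the allowance.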